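How high is the barrier for this gold step? Start and end are here: `[Au+:2]<-1(<-[P:1](C(C)(C)C)(c2c(-c3ccccc3)cccc2)C(C)(C)C)<-[C:7](#[CH:8]1)C[NH:5][C:3](=[O:6])C[C@@H]1CC(=O)N1C(=[O:4])c1c(cccc1)C>>[Au:2](/[CH:8]=[C:7]1\C[NH+:5]=[C:3](C[C@H]2N(C(=[O:4])c3ccccc3C)C(=O)C2)[O:6]1)<-[P:1](C(C)(C)C)(c1ccccc1-c1ccccc1)C(C)(C)C`. An arrow in the drawing marks a ligand atom that lends electrons to the metal, and arrows from neighbouring carbons stand together for one side-on hold. At the start Au2 holds a biphenylyl di-tert-butylphosphine, and the same gold also holds the terminal alkyne C7-C8. A methylene links C7 to the amide nitrogen, which carries H5, and O6 sits on C3 of that amide. Further along the chain hangs a lactam ring, its nitrogen acylated by a methylbenzoyl group with O4 as the carbonyl oxygen. What happens here is the closure of a five-membered ring by an amide oxygen on a gold-bound alkyne. As the drawing has it, C7-O6 forms, and Au2-C7 breaks. A neural network potential named OrbMol v2 supplied the energies and structures. The whole holds a single positive charge in all, and the counterion was left out.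

The forecaster had the drawing, the kind of step, the method and a note on the starting form, and no number. The forecaster took the phosphine at P1 as a strong donor whose biphenyl arm shielded the gold, which left the terminal alkyne as the only electrophile. With gold already leaning toward C8, the forecaster judged C7 the more positive carbon and reasoned that this polarisation favoured exo attack by O6 at C7. The secondary amide oxygen seemed a good nucleophile that needed little rotation, though the short tether promised some ring strain, and together these pointed to a fairly low barrier. The lactam-bearing substituent sat away from the reacting centre and was taken to matter little, apart from weak stabilising contacts in the starting minimum. For the product, the forecaster weighed a strong gold-vinyl sigma bond and a cation spread across O6, C3 and nitrogen against ring strain, lost amide resonance and a bare gas-phase cation, and settled on a fair exothermicity. The forecaster reasoned that a low barrier on an exothermic step implied a fairly early saddle point, with the forming bond between C7 and O6 still long and gold already slipped toward C8.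

Now the calculation. OrbMol v2 approximates ωB97M-V/def2-TZVPD; a small network trained at this level on like steps corrected its electronic energies. Energies come first, then distances. Gas-phase electronic energy is meant, measured from the starting minimum. The step takes a climb of 7.3 kcal/mol to the saddle point. A single initial conformer underlies the barrier. The guess for the barrier, 9.0 kcal/mol, came out 1.7 kcal/mol too high. The second minimum sits 6.2 kcal/mol below the first, with a barrier that comes to 13.5 kcal/mol for the way back. On end minus start the forecaster gave -13.0 kcal/mol, which is 6.8 kcal/mol too low.

Now the bonds at the reacting carbon. C7-O6 goes from 2.09 Å in the transition structure to 1.48 Å after the step. The guess for C7-O6 at the transition state, 2.05 Å, turned out 0.04 Å too short. Before the step Au2-C7 is 2.33 Å, at the transition state 2.70 Å, after the step 2.99 Å. The guess for Au2-C7 in the transition structure, 2.55 Å, ended up 0.15 Å too short. Before the step Au2-C8 is 2.25 Å, at the transition state 2.12 Å, after the step 2.06 Å. Before the step C8-C7 is 1.22 Å, at the saddle point 1.25 Å, after the step 1.31 Å. O6-C3 passes from 1.22 Å before the step to 1.24 Å at the saddle point and to 1.29 Å after the step. The angle Au2-C8-C7 moves from 78° through 104° in the transition structure to 123°. At the transition state the angle P1-Au2-C8 is 173°, after the step 175°. Out on the side chain, H5···O4 is 2.1 Å before the step, 2.0 Å at the saddle and 2.0 Å after the step. The remaining steps of the cycle were left out.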